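The forecaster thought first of a hydrogen that would have to hop across a cramped ring. The reaction is `N[C:4](=O)[C:8](=O)[NH2:5]>>O=[C:8]=[NH:5].N[CH:4]=O`. The reactant `N[C:4](=O)[C:8]([NH2:5])=O` has two amide groups joined carbon to carbon through C8-C4. In the products that link is gone: one piece is `[NH:5]=[C:8]=O`, the other `N[CH:4]=O`. Between the two drawings C8-C4 breaks, N5-H5 breaks, and C4-H5 forms. The reacting atoms C4, C8, N5 and H5 make a ring of four atoms at the transition state.

The forecaster reasoned that such a small ring would force the hydrogen to bridge nitrogen and carbon at angles that should be awkward for a transfer. It reasoned that the orbitals on N5 and C4 would be poorly lined up. The forecaster argued that a carbon acceptor would have no lone pair to take up the hydrogen, so that the new bond should have to be built out of the carbon-carbon bond that is given up. The forecaster concluded that the barrier should stand above the usual range for polar rearrangements. It thought that the amino group on C4 and the oxygen on C8 could soften the cost somewhat. On the look of the transition state, the forecaster reasoned that two strong bonds would be traded for one new bond to hydrogen and one extra pi bond. It inferred that the saddle point should look like the products and would be late. The forecaster pictured H5 as stretched away from N5 and drawn close to C4, and it expected both distances to lie past their values in an ordinary bond.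

The RGD1 data set gives the saddle point and the energies: electronic energies at B3LYP-D3/TZVP in the gas phase, each side as the set optimised it, each molecule on its own. Ours, on the set's geometries, are the bond orders (Wiberg, IAO basis) and the IAO charges, at B3LYP-D3(BJ)/def2-SVP. The set assigned the saddle point to this reaction with a trained classifier, and it reports no path followed from it at a DFT level.

The geometry comes before the energies. At C4, where the hydrogen arrives, the optimised saddle point has C4-H5 measuring 1.47 Å at the transition state. On this new bond to carbon: the forecast of 1.40 Å for C4-H5 was 0.07 Å too short, which counts as a hit. At the nitrogen that gives the hydrogen up, the same structure shows N5-H5 measuring 1.27 Å. The forecast of 1.35 Å for N5-H5 was 0.08 Å too long, which counts as a hit. The third side of the ring is the old link between the two amide carbons, and here the calculation finds C8-C4 measuring 2.16 Å.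

Lengths tell where the atoms sit; bond orders tell what bonding there is between them. Around the hydrogen the computed values are a C4-H5 bond order of 0.33 and an N5-H5 bond order of 0.41. For the carbon-carbon link, the bond order of C8-C4 at the transition state, 0.26, is smaller than that of N5-H5, 0.41. The fourth side of the ring, drawn single in the reactant and double in the isocyanic acid product, has a C8-N5 bond order of 1.54 at the transition state.

Each bond can also be placed between its reactant and product values. For the hydrogen, C4-H5 stands at 37% of its change in bond order at the transition state, and N5-H5 stands at 53% of its change in bond order. For the carbon skeleton, C8-C4 stands at 70% of its change in bond order. Comparing the skeleton bond with the new bond at C4: at the transition state, C8-C4 is further along than C4-H5. Over the whole set, on average the three forming and breaking bonds stand at 53% of their change in bond order at the transition state. As to where that places the saddle point, the blind forecast that the transition state would be late does not hold: the transition state is central.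

Now the energies. Splitting the reactant into its two products comes with a reaction energy of 20.8 kcal/mol. For the back reaction the data set has a reverse barrier above the separate products that comes to 69.3 kcal/mol. In the forward direction the four-atom ring costs a 90.1 kcal/mol barrier above the reactant. Against that figure, the blind forecast of 72.0 kcal/mol for the barrier was 18.1 kcal/mol too low.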